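In `CCC[C:8](/[CH:9]=[CH:4]\[CH3:3])=[O:2]>>CCC/[C:8](=[CH:9]/[CH:4]=[CH2:3])[OH:2]`, the reacting atoms are O2, the carbonyl oxygen on C8, and C3, the methyl carbon on C4, which holds H3. As drawn, from left to right, this step is a [1,5] sigmatropic shift of hydrogen from a methyl group, cis to the carbonyl group, to the oxygen of an enone or enal, giving a dienol. The reactant `[CH3:3]/[CH:4]=[CH:9]\[C:8](=[O:2])CCC` is a ketone: C8 bears a propyl chain besides O2 and is joined to C9, and the C4-C9 double bond links C9 to C4, the atom that carries the methyl group. One bond to hydrogen breaks and one forms: H3-C3 breaks, and H3-O2 forms. C3-C4 rises to a double bond, C9-C8 rises to a double bond, C4-C9 drops to a single bond and C8-O2 drops to a single bond. The product `[CH2:3]=[CH:4]/[CH:9]=[C:8](\[OH:2])CCC` is a dienol, in which O2 now bears the former H3 as a hydroxyl group on C8, and C3 is a methylene end. The class here is one where one molecule passes through the saddle point; the barriers stand above the reactant at its lowest located minimum, and B3LYP-D3(BJ)/def2-SVP, gas phase, supplied energies, geometries and harmonic frequencies. At absolute zero the vibrations still hold energy, the zero-point energy; its change up to the saddle point corrects the electronic barrier. This step has an electronic barrier of 29.1 kcal/mol; with zero-point energy it stands at 26.6 kcal/mol: a correction of -2.5 kcal/mol. Four in five of 225 counted steps of the class show a correction from -2.8 kcal/mol to -2.5 kcal/mol, median -2.6 kcal/mol; this step's correction lies at the upper end of that range. With only the electronic barrier of a further step in hand: take off 2.6 kcal/mol, keep 0.2 kcal/mol as margin; at least four of five counted steps lay inside. 29.1 kcal/mol less 2.6 kcal/mol leaves 26.5 kcal/mol; computed: 26.6 kcal/mol; the gap, 0.1 kcal/mol, lies inside the margin.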